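How far does the barrier of this step depend on how it is calculated, and what do I allow for on a next step of the same kind?

Begin with the groups drawn on the reacting atoms: `C=[C:1]=[C:3]=O.N#[C:6][CH:4]=O>>C=[C:1]([C:3](=O)[C:6]#N)[CH:4]=O`. One molecule, `C=[C:1]=[C:3]=O`, is an unbranched chain of four heavy atoms held by three double bonds: a methylene end joined to C1, C1 joined to C3, and C3 joined to its oxygen. Beyond each other, C1 carries the methylene group and C3 carries the oxygen, and neither of the two bears a hydrogen. The other molecule, `N#[C:6][CH:4]=O`, has C4 as a formyl carbon, with one hydrogen and a double-bonded oxygen. Its third neighbour is C6, the carbon of the cyano group, which has a triple bond to nitrogen. These two molecules react in one step. Steps of two public data sets, computed anew, with the same pattern of forming, breaking and order-changing bonds between the same elements make up its class.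

Now take the bonds one at a time. C4-C6, the single bond that joins the formyl group to the cyano group in `N#[C:6][CH:4]=O`, breaks. C3-C6 forms, and C1-C4 forms. C3-C1 drops to a single bond. At the saddle point the reacting atoms C1, C3, C6 and C4 form a ring of four atoms. No bond to hydrogen changes, and the methylene double bond, both carbon-oxygen double bonds and the triple bond to nitrogen are drawn the same on both sides. The product, `C=[C:1]([CH:4]=O)[C:3](=O)[C:6]#N`, has two new carbon-carbon bonds: C3 is now a carbonyl carbon bearing the cyano group, and C1 now bears the formyl group, the carbonyl carbon C3 and the methylene end.

Gas phase, electronic energies, barriers from the separated molecules; the geometries come from B3LYP-D3(BJ)/def2-SVP. Between M06-2X/def2-TZVP and ωB97M-V/def2-TZVP this step's barrier moves by -1.4 kcal/mol: from 21.3 kcal/mol to 19.9 kcal/mol. For that change the class's median is +0.1 kcal/mol over 189 steps computed alike; eight of ten lie between -1.0 kcal/mol and +1.5 kcal/mol; this step lies under the lower end of that span. A small median move, +0.1 kcal/mol: what counts on a next step of this class computed alike is the allowance, 1.4 kcal/mol around the barrier at M06-2X/def2-TZVP with the median added: it held in eight of ten or more of these steps. On this step itself 21.3 kcal/mol with the median added gives 21.4 kcal/mol, 1.5 kcal/mol from the 19.9 kcal/mol at ωB97M-V/def2-TZVP: outside that allowance; with nothing added the two barriers lie 1.4 kcal/mol apart; this step is itself among the 189 steps counted.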